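A: The forecaster saw the structures and the bonds marked to change; it saw no number from the calculation. The reaction as drawn: `n1c(Cc2ccccc2)onc1-c1ncc2c([c:2]1[O-:6])nccc2.[Br:4][CH2:7]C=C>>c1(-c2noc(n2)Cc2ccccc2)[c:2](c2ncccc2cn1)[O:6][CH2:7]C=C.[Br-:4]`.

A: In kind, the step is a displacement of halide from an alkyl halide by an aryloxide.

B: Which atoms matter?

A: O6 is bonded to C2 of the fused ring system, and C7 is the methylene carbon bearing Br4 beside the vinyl group. O6-C7 forms and C7-Br4 breaks.

B: What did the forecaster make of the oxygen?

A: The forecaster reasoned that the charge on O6 spreads through C2 into the fused rings, and that the neighbouring oxadiazole ring withdraws further density. The forecaster judged O6 a much weaker nucleophile than a simple alkoxide, and that should raise the barrier.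

B: And the allyl side?

A: The vinyl group next to C7 was expected to stabilize the transition state and lower the barrier below that of a plain primary alkyl bromide. The forecaster assumed a small free-energy correction for this barrier. The forecaster concluded that the bare anion would face a real intrinsic barrier.

B: What about the two changing bonds?

A: The forecaster pictured a stretched C7-Br4 bond at the saddle point. The forecaster reasoned that a weak nucleophile and a good leaving group would keep the forming bond well above its final length.

B: How high is the barrier?

A: OrbMol v2 (a neural network potential) provided energies and structures. Energies are gas-phase free energy (Grimme's treatment of low modes, 298 K, 1 atm), measured from the partners' complex, unless noted. The computation finds a barrier of 13.4 kcal/mol. The blind forecast of 15.0 kcal/mol for the barrier turned out 1.6 kcal/mol too high. The path was traced from a single starting conformer.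

B: What do the bonds look like at the saddle point?

A: GFN2-xTB gave charges and Wiberg bond orders. Its structure carries a bond order of 0.25 for O6-C7 at the saddle beside a bond order of 0.48 for C7-Br4. Next to them stands a bond order of 1.40 for O6-C2.

B: And the lengths of the bond to bromine?

A: The optimised structures have C7-Br4 of length 1.99 Å at the reactant end of the path and C7-Br4 at 2.49 Å at the transition state. The forecast of 2.35 Å for C7-Br4 ended up 0.14 Å too short.

B: The bond to oxygen?

A: Here the computed structures have an O6-C7 separation of 1.45 Å at the path's product end and O6-C7 at 2.08 Å at the transition state. The forecast of 2.00 Å for O6-C7 turned out 0.08 Å too short. The potential aims to copy ωB97M-V with def2-TZVPD.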